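Look at `Cc1c(O)ncn1C` with me, and start where the forecaster started. The forecaster pictured a ring nitrogen sliding from one carbon to its neighbour, with the ring contracting as a result. You can read the bookkeeping straight off the drawing, `Cn1c[n:5][c:2]([OH:4])[c:1]1C>>[H]/[O+:4]=[C-:2]/[C:1]1(C)N(C)C=[N:5]1`. In the reactant N5 is bonded to C2, the carbon that carries the hydroxyl group O4. C1 is the neighbouring ring carbon, and it carries a methyl group. In the product `[H]/[O+:4]=[C-:2]/[C:1]1(C)[N:5]=CN1C` the bond C1-N5 forms and the bond C2-N5 breaks. What is left? A ring of four atoms that holds C1 and N5, and outside it C2, drawn with a negative formal charge next to a positively charged O4. The three reacting atoms C1, C2 and N5 form a ring of three atoms at the transition state.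

How high did the forecaster think the climb would be? The forecaster reasoned that the five-membered ring would give up its cyclic stabilisation. It reasoned that the small ring would be costly and that C2 would end up as a divalent carbon. In the forecaster's view the only real support for that carbon should come from a lone pair on the hydroxyl oxygen. The forecaster thought the methyl group on C1 would help only marginally, and it thought the methyl group on the other nitrogen would be a spectator. The forecaster concluded that the barrier should lie beyond what a thermal rearrangement would normally show.

And the look of the saddle point? The forecaster argued that a product lying so high above the reactant should pull the transition state toward itself. It expected N5 to be mostly attached to C1 by then and largely detached from C2. The forecaster therefore expected a late transition state. For the new bond it guessed a length stretched beyond an ordinary single bond but still clearly bonding, and for the departing bond it guessed a greater length.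

Now to what the calculation gives, geometry to begin with. The path runs in one stage. The saddle point has a single imaginary frequency of 612i cm-1. At the reactant end you find C2-N5 measuring 1.36 Å at the reactant end of the path, and at the other end C1-N5 measuring 1.51 Å at the product end of the path. Where does N5 stand between its two carbons at the top? C1-N5 at the transition state, 1.91 Å, and C2-N5, 1.93 Å, are about the same.

What do the electrons say? A word on conventions: the charges are IAO charges and the bond orders are of Wiberg's kind, in the IAO basis, at B3LYP-D3(BJ)/def2-SVP. The calculation gives C1-N5 with a bond order of 0.55 at the transition state and C2-N5 with a bond order of 0.43. The two neighbouring bonds appear as C2-O4 with a bond order of 1.20 and C2-C1 with a bond order of 1.28. Averaged over the pair that is made and unmade, the two forming and breaking bonds have made 65% of their change in bond order on average. The charges move as well. You start from C2 with a charge of 0.25 e at the reactant end of the path and C1 with a charge of -0.03 e. At the top the calculation gives C2 with a charge of -0.08 e at the transition state and C1 with a charge of 0.22 e.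

Now you need energies, and with them a convention: barriers are counted from the minimum at the reactant end of the path; unless something else is named they are given in electronic energy, in the gas phase, at M06-2X/def2-TZVP//B3LYP-D3(BJ)/def2-SVP. For the height of the product the calculation gives a reaction energy of 95.2 kcal/mol in electronic energy between the minima at the two ends of the path at M06-2X/def2-TZVP//B3LYP-D3(BJ)/def2-SVP in the gas phase. For the climb itself, on this one geometry the barrier in electronic energy above the minimum at the reactant end of the path in the gas phase comes to 118.4 kcal/mol at B3LYP-D3(BJ)/def2-SVP, 114.5 kcal/mol at ωB97M-V/def2-TZVP and 118.5 kcal/mol at M06-2X/def2-TZVP.

That leaves the four items to be settled, one by one. On the barrier: the blind forecast of 68.0 kcal/mol for the barrier in electronic energy above the minimum at the reactant end of the path at M06-2X/def2-TZVP//B3LYP-D3(BJ)/def2-SVP in the gas phase came out 50.5 kcal/mol too low. On the forming bond: the blind forecast of 1.70 Å for C1-N5 at the transition state came out 0.21 Å too short. On the breaking bond: the forecast of 1.90 Å for C2-N5 came out 0.03 Å too short, which counts as a hit. On the position of the saddle point: the blind forecast that the transition state would be late holds: the saddle point is late.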